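Start at the reactant end of the path, before any bond has started to change: there are two intact molecules, the ketene `O=[C:3]=[C:7](Cl)Cl` and the alkyne `FC(F)(F)[C:8]#[CH:1]`. The full change as drawn is `O=[C:3]=[C:7](Cl)Cl.FC(F)(F)[C:8]#[CH:1]>>O=[C:3]1[C:7](Cl)(Cl)[C:8](C(F)(F)F)=[CH:1]1`. The step drawn here, read from left to right, is a [2+2] cycloaddition of a ketene with an alkyne to a cyclobutenone.

Take the ketene. C3 is its middle carbon, with a double bond to oxygen on one side and a double bond to C7 on the other, and it carries no other group. C7 is the end carbon of the chain, and it carries two chlorine atoms. Neither of these carbons has a hydrogen on it.

The alkyne has two different ends. C1 is the terminal carbon, and it carries one hydrogen. C8 is the internal carbon, and it carries a trifluoromethyl group. The triple bond C1-C8 is the one multiple bond in this molecule.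

Now pair the atoms as the drawing does. Two bonds form. C7-C8 is a new bond, joining the ketene carbon with the two chlorines to the alkyne carbon with the trifluoromethyl group. C3-C1 is a new bond, joining the carbonyl carbon to the alkyne carbon with the hydrogen. No bond breaks outright in the drawing. C7-C3 drops to a single bond. The triple bond C1-C8 ends up as a double bond. The carbon-oxygen double bond stands unchanged in the drawn product.

The product has a four-membered ring made only of carbon. Going round it from the carbonyl carbon C3, one comes to C7 with its two chlorines, then C8 with the trifluoromethyl group, then C1 with its hydrogen, and so back to C3. C7 now has four single bonds: two to chlorine, one to C3 and one to C8. The drawn product therefore puts the two chlorines and the trifluoromethyl group on neighbouring ring carbons, and the hydrogen on the ring carbon next to the carbonyl carbon.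

At B3LYP-D3(BJ)/def2-SVP in the gas phase: electronic energies, counted from the complex of the two partners; a bond's progress is the share made of its change in Wiberg bond order between the path's two ends. The step has a barrier of 22.1 kcal/mol and a reaction energy of -53.6 kcal/mol. The saddle point has C7-C8 at 2.88 Å (bond order 0.13) and C3-C1 at 1.79 Å (bond order 0.49). The 44 steps of its class, computed alike, have a median of 42% for how far the two forming bonds have come at the saddle point, and eight of ten lie between 29% and 46%; here it is 31% on the mean: this step lies inside that span. Of these steps the half with a reaction energy of -40.1 kcal/mol or under has its saddle points at a median of 36%, the other half at 45%: in this class the bonds have come less far at the saddle points of the more downhill steps; this step is of the more downhill half. Over 159 classes computed alike the classes' saddle points lie at a median of 26% in the most downhill third of the classes, by their median reaction energies (-108.0 kcal/mol to -34.6 kcal/mol), of 39% in the middle third and of 51% in the third at the uphill end (-9.5 kcal/mol to +38.3 kcal/mol); this step's class, at -40.1 kcal/mol, stands in the first third; for related steps textbooks know this direction, the more downhill the earlier the saddle point, as the Hammond postulate. Of every 100 steps of this step's class 0 have the bond in C7-C8's place further along at the saddle point, 98 the one in C3-C1's place, and in 2 the two are level or no call can be made; in this step C3-C1 is the further along. On a next step of this step's class allow for 13 points to either side of the class's median: eight of ten or more of its steps lie within that; less far the more downhill that next step is.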